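`C1C[N+:5]([O-:7])=[CH:8]C1.C/[CH:9]=[N:3]/C`

The bonds to make are C8-C9 and O7-N3, the two new bonds of `C1C[N+:5]([O-:7])=[CH:8]C1.C/[CH:9]=[N:3]/C>>C[C@@H:9]1[C@@H:8]2CCC[N:5]2[O:7][N:3]1C`. On the breaking side stand two double bonds: C8-N5 drops to a single bond, and C9-N3 drops to a single bond. As drawn, from left to right, this step is a 1,3-dipolar cycloaddition of a nitrone to an imine. This way round is one of two ways in which these two partners could add; calculation alone does not settle which way such partners take in an experiment.

The nitrone is a ring of five atoms: N5, C8 and three methylene groups. N5 carries the formal plus charge, and O7, bonded to N5 alone, carries the formal minus charge. C8 bears one hydrogen and is bonded to a methylene group of the ring. The imine is an open chain: C9 bears one hydrogen and a methyl group, N3 bears a methyl group, and the two methyl groups stand on opposite sides of the double bond as drawn. The product is one neutral molecule with two rings of five atoms, fused along the bond between C8 and N5. The original ring of the nitrone is still one of them. The other runs through C8, C9, N3, O7 and N5, with O7 between the two nitrogens. N3 now has three single bonds, to C9, O7 and its methyl group. C8 and C9 are stereocentres in the product, each with its configuration drawn.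

One set of geometries, optimised at B3LYP-D3(BJ)/def2-SVP, serves both levels; reaction energies are differences between the separate, relaxed molecules of the two sides; all energies are electronic energies in the gas phase. The reaction energy of this step is 5.1 kcal/mol at B3LYP-D3(BJ)/def2-SVP, 0.9 kcal/mol at ωB97M-V/def2-TZVP: a shift of -4.2 kcal/mol. Over 73 counted steps of this class, the same change of level shifts the reaction energy by -2.9 kcal/mol in the median, by -5.4 kcal/mol to -1.5 kcal/mol in eight of ten; this step is not among those counted; it lies inside that span. With a further step of this class in hand, take 2.9 kcal/mol off its reaction energy at B3LYP-D3(BJ)/def2-SVP to estimate the one at ωB97M-V/def2-TZVP; 2.5 kcal/mol is the margin (how far that span reaches from its median); it is the shift's spread that the margin measures: how near either level comes to the true value is another matter. Worked on this step, 5.1 kcal/mol less 2.9 kcal/mol makes 2.2 kcal/mol, against 0.9 kcal/mol at ωB97M-V/def2-TZVP, 1.3 kcal/mol away, inside the margin.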